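The forecaster reasoned that the carboxyl carbon would have to slide from one nitrogen to its neighbour. As drawn, the reactant `[H]/[N:5]=[N:9]/[N:8](C)[C:6](=O)O` is a chain of three nitrogens. N5 carries a hydrogen and is doubly bonded to N9. N9 is singly bonded to N8. N8 bears a methyl group and the carboxyl carbon C6. In the product `[H]/[N:5]=[N+:9](\[C:6](=O)O)[N-:8]C` the carboxyl group sits on N9, which is drawn with a positive formal charge, and N8 keeps only its methyl group and is drawn with a negative formal charge. N8-C6 breaks and C6-N9 forms, while the link between N8 and N9 stays in place.

The forecaster pictured a bridged arrangement in which the migrating carbon would be partly bonded to both nitrogens, a ring of two nitrogens and one carbon. It reasoned that the bridging position would take the carbonyl group out of conjugation with any nitrogen lone pair, and that this loss would add to the cost of the shift. The forecaster thought that a methyl group would do little to stabilise the negative nitrogen of the product, and that the absence of any solvent would leave the separated charges unsupported. The product was therefore expected to lie above the neutral reactant. The forecaster inferred that the transition state would stand close to the product. The new bond should then already be short, and the breaking bond should be stretched beyond it, with both expected to be longer than ordinary single bonds. The forecaster concluded that the tight ring, the lost conjugation and the charge separation would combine in the barrier.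

The geometry comes first. In the optimised saddle point the reacting atoms N8, N9 and C6 form a ring of three atoms, and the path has a single stage. On the side of the new bond the calculation finds a C6-N9 distance of 1.59 Å at the transition state, against a C6-N9 distance of 1.49 Å at the product end of the path. For this distance, the blind forecast of 1.75 Å for C6-N9 at the transition state was 0.16 Å too long. The old bond starts with an N8-C6 distance of 1.39 Å at the reactant end of the path, and the saddle point has an N8-C6 distance of 1.74 Å at the transition state. The forecast of 1.85 Å for N8-C6 was 0.11 Å too long, which counts as a hit.

How far has the bonding itself changed at this point? For the quantities that answer this, the charges are IAO charges and the bond orders are of Wiberg's kind, in the IAO basis, at B3LYP-D3(BJ)/def2-SVP. The saddle point shows C6-N9 with a bond order of 0.60 at the transition state and N8-C6 with a bond order of 0.46. Set against the product values, C6-N9 has covered 70% of the way to its product bond order, and N8-C6 has covered 58% of the way to its product bond order. The neighbouring bond of the chain appears as N9-N5 with a bond order of 1.59. For the pair of changing bonds, the two forming and breaking bonds have made 64% of their change in bond order on average, and the same analysis yields a synchronicity of 0.91 at the transition state. On the position of the saddle point along the path, the blind forecast that the transition state would be late holds: this is a late transition state.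

The charges on the three ring atoms can be followed from the start of the path. N9 begins with a charge of -0.02 e on N9 at the reactant end of the path and N8 with a charge of -0.06 e on N8. In the three-membered ring the same two atoms carry a charge of 0.15 e on N9 at the transition state and a charge of -0.18 e on N8. The migrating carbon has a charge of 0.58 e on C6 at the reactant end of the path and then a charge of 0.58 e on C6 at the transition state.

What remains is the energy. As to the convention, what follows is electronic energy at ωB97M-V/def2-TZVP on geometries from B3LYP-D3(BJ)/def2-SVP in the gas phase wherever nothing else is named, with each barrier counted from the minimum at the reactant end of the path. The two minima are separated by a reaction energy in electronic energy between the minima at the two ends of the path at ωB97M-V/def2-TZVP//B3LYP-D3(BJ)/def2-SVP in the gas phase that comes to 31.9 kcal/mol. The climb to the three-membered ring comes out as a barrier of 62.7 kcal/mol in electronic energy above the minimum at the reactant end of the path at ωB97M-V/def2-TZVP//B3LYP-D3(BJ)/def2-SVP in the gas phase. Against this value, the blind forecast of 38.0 kcal/mol for the barrier in electronic energy above the minimum at the reactant end of the path at ωB97M-V/def2-TZVP//B3LYP-D3(BJ)/def2-SVP in the gas phase was 24.7 kcal/mol too low.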